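Bonds to break and make in `COC(=O)[C:7]1=[C:3](C)[C:8](=[O:9])[C:5](=[O:4])[O:1]1>>COC(=O)[C:7]([C:3](C)=[C:8]=[O:9])=[O:1].[C-:5]#[O+:4]`: O1-C5 and C5-C8 break, and every other change is a change of order between atoms already joined.

As drawn, from left to right, this step is a loss of carbon monoxide from a furan-2,3-dione to an alpha-oxoketene.

Notes on the reactant, `COC(=O)[C:7]1=[C:3](C)[C:8](=[O:9])[C:5](=[O:4])[O:1]1`, for later me. Its ring has five atoms, and one of them is an oxygen. Going round it: O1, C7, C3, C8, C5, then back to O1. C3 and C7 are the two ring atoms joined by the carbon-carbon double bond. C8 carries O9 as a ketone carbonyl. C5 carries O4 as a carbonyl too, and it is bonded to the ring oxygen O1 on one side and to C8 on the other. So the two breaking bonds meet at C5, and the piece that leaves is just C5 with its oxygen O4.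

Now the groups at the reacting atoms. C7 bears the methyl ester group, attached through the ester carbon, and C7 is also the ring atom bonded to O1. C3 bears a methyl group and stands between C7 and C8. C5 and C8 bear no carbon substituent outside the ring; each has only its carbonyl oxygen. The two carbonyl carbons sit side by side in the ring, and the ester group stands on the far side of the ring double bond from them.

Then the products, one molecule in and two out. The open-chain one is `COC(=O)[C:7]([C:3](C)=[C:8]=[O:9])=[O:1]`, and the small one is carbon monoxide, `[C-:5]#[O+:4]`, drawn with a negative charge on C5 and a positive charge on O4. Reading across: with O1 freed from C5, O1-C7 rises to a double bond, and C7 becomes a ketone carbon between the ester carbon and C3. C3-C7 drops to a single bond. C8-C3 rises to a double bond, which gives the ketene unit of C3, C8 and O9, with the methyl group still on C3. O9 stays on C8, drawn doubly bonded on both sides. C5-O4 goes from the double bond of the ring carbonyl to the triple bond drawn in carbon monoxide. The methyl ester group comes through unchanged as drawn.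

Counted from the minimum at the reactant end of the path, the energies are electronic, at B3LYP-D3(BJ)/def2-SVP in the gas phase; how far a bond has come is measured by the share made of its change in Wiberg bond order from end to end of the path. This step's barrier is 33.0 kcal/mol and its reaction energy +22.3 kcal/mol. The saddle point has O1-C5 at 2.12 Å (bond order 0.22) and C5-C8 at 2.09 Å (bond order 0.35). On the mean the two breaking bonds have come 70% of their way at the saddle point; the 158 steps of its class computed alike show a median of 69%, eight of ten between 65% and 74%: this step lies inside that span. Cut in two at their median reaction energy, +18.8 kcal/mol, these steps part so: the less uphill half has its saddle points at a median of 67%, the other half at 72%: in this class the bonds have come less far at the saddle points of the less uphill steps; this step is of the more uphill half. Its class beside two others computed alike, in the order of their median reaction energies; each gives that median and the median of how far the bonds have come at the saddle points: 123 steps of the kind a 1,3-dipolar cycloaddition of an azomethine ylide to an alkyne: -67.2 kcal/mol, 21%; 209 steps of the kind a four-electron ring opening of a 2H-oxete: -27.6 kcal/mol, 48%; this step's own class, 158 steps: +18.8 kcal/mol, 69%. In 78 of every 100 steps of this step's class the bond that stands in O1-C5's place is further along at the saddle point than the one in C5-C8's, in 0 the other way round; in 22 the two are level or no call can be made; in this step O1-C5 is the further along. Eight of ten or more of the steps of this step's class keep within 5 points of its median; allow for as much on a next step of the class; less far the less uphill that next step is.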